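`C[C@@H:3]1[C:8](Br)=[CH:2][CH2:1][S:7]1(=O)=O`

Which of the bonds C3-S7, C1-S7, C3-C8, C2-C1 and C8-C2 have to be broken, and which have to be made up to a double bond? The step, drawn from left to right, is `C[C@@H:3]1[C:8](Br)=[CH:2][CH2:1][S:7]1(=O)=O>>C/[CH:3]=[C:8](/Br)[CH:2]=[CH2:1].O=[S:7]=O`.

The step drawn here, read from left to right, is a cheletropic loss of sulfur dioxide from a 3-sulfolene to a diene.

What is the reactant? The molecule `C[C@@H:3]1[C:8](Br)=[CH:2][CH2:1][S:7]1(=O)=O` is a five-membered ring of C3, C8, C2, C1 and S7. S7 is the sulfur atom; it carries two oxygens, each doubly bonded, and its two ring bonds run to C3 and to C1. C1 is a methylene carbon. C3 is a stereocentre and bears a methyl group and one hydrogen. C8 bears the bromine and is doubly bonded to C2, and C2 bears one hydrogen.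

What has to be broken? Two bonds, both at sulfur: C3-S7 breaks and C1-S7 breaks. S7 departs with its two oxygens as `O=S=O`, and the five-membered ring is open. C3 and C1 stay apart, with no bond formed between them.

What becomes of the four carbons? C3-C8 rises to a double bond, C2-C1 rises to a double bond, and C8-C2 drops to a single bond. The chain of C3, C8, C2 and C1 is the diene `[CH2:1]=[CH:2]/[C:8](Br)=[CH:3]\C`. C3 now bears the methyl group and one hydrogen at a double bond and is a stereocentre no longer; C8 keeps the bromine, and C1 is a methylene end. As drawn, the methyl group and the bromine stand on opposite sides of the C3-C8 double bond.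

Counted from the reactant at its lowest located minimum; in this class one molecule passes through the saddle point; all at B3LYP-D3(BJ)/def2-SVP in the gas phase, the geometries and harmonic frequencies too.

Vibrations keep half a quantum each even at absolute zero: the zero-point energy; its change on the way to the saddle point goes into the barrier.

In electronic energy 23.5 kcal/mol, with zero-point energy 21.5 kcal/mol: this reaction's correction comes to -2.0 kcal/mol.

488 reactions counted for the class: a median correction of -2.0 kcal/mol, four in five between -2.2 kcal/mol and -1.7 kcal/mol.

What to try on a further reaction of the class: take off 2.0 kcal/mol, allow a margin of 0.3 kcal/mol; at least four cases in five stayed inside that.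

23.5 kcal/mol less 2.0 kcal/mol leaves 21.5 kcal/mol; computed: 21.5 kcal/mol; the gap, 0.0 kcal/mol, lies inside the margin.

How often such an estimate holds was counted on some computed cases of the class; for further cases it may hold less often.

On the same geometries the more reliable ωB97M-V/def2-TZVP gives this step an electronic barrier of 38.3 kcal/mol.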